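`C[Si](C)(C)O[C:2]1=[CH:9][CH2:6][C:1](=O)[O:4][C@@H:7]1C`

The reactant is a six-membered ring of five carbons and one oxygen. C2 bears the trimethylsilyloxy group and stands in a double bond to C9. Its ring neighbour C7 bears a methyl group and one hydrogen and is bonded to the ring oxygen O4. O4 belongs to the cyclic ester: it links C7 to the carbonyl carbon C1, and the methylene carbon C6 joins C1 to C9. The step as drawn is `C[Si](C)(C)O[C:2]1=[CH:9][CH2:6][C:1](=O)[O:4][C@@H:7]1C>>C[Si](C)(C)O/[C:2](=[CH:7]\C)[CH:9]=[CH2:6].O=[C:1]=[O:4]`.

As drawn, from left to right, this step is a retro-hetero-Diels-Alder loss of carbon dioxide from a 3,6-dihydro-2-pyranone to a diene.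

Two bonds break, C6-C1 and C7-O4, and C1 leaves with O4 and its carbonyl oxygen as carbon dioxide. In the open chain that remains, C6-C9 rises to a double bond, C2-C7 rises to a double bond and C9-C2 drops to a single bond, with the trimethylsilyloxy group still on C2; in the carbon dioxide, C1-O4 rises to a double bond. The saddle point of this step and the minima on both sides were optimised at B3LYP-D3(BJ)/def2-SVP, and every other level in this discussion is a single point on those geometries. How high is the barrier for this step? How far does that number differ from level to level? And where do the two sides of the step lie relative to each other?

What follows is electronic energy at B3LYP-D3(BJ)/def2-SVP in the gas phase wherever nothing else is named, with each barrier counted from the reactant at its lowest located minimum.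

The shifts come first, beginning with the level nearest in name to the geometry's own. Going from B3LYP-D3(BJ)/def2-SVP to B3LYP/6-31G(d)//B3LYP-D3(BJ)/def2-SVP, in electronic energy in the gas phase, raises the barrier, counted from the reactant at its lowest located minimum, by 1.5 kcal/mol. The next two levels share one basis set and differ in functional. Going from B3LYP-D3(BJ)/def2-SVP to M06-2X/def2-TZVP//B3LYP-D3(BJ)/def2-SVP, in electronic energy in the gas phase, raises the barrier, counted from the reactant at its lowest located minimum, by 7.8 kcal/mol. For the other level of this pair, going from B3LYP-D3(BJ)/def2-SVP to ωB97M-V/def2-TZVP//B3LYP-D3(BJ)/def2-SVP, in electronic energy in the gas phase, raises the barrier, counted from the reactant at its lowest located minimum, by 6.5 kcal/mol.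

Now the barriers themselves, in the same order of levels. The calculation starts from a 36.7 kcal/mol barrier in electronic energy above the reactant at its lowest located minimum at B3LYP-D3(BJ)/def2-SVP in the gas phase. Next in the order, this saddle point has a 38.2 kcal/mol barrier in electronic energy above the reactant at its lowest located minimum at B3LYP/6-31G(d)//B3LYP-D3(BJ)/def2-SVP in the gas phase. The third value is a 44.5 kcal/mol barrier in electronic energy above the reactant at its lowest located minimum at M06-2X/def2-TZVP//B3LYP-D3(BJ)/def2-SVP in the gas phase. The order closes with a 43.2 kcal/mol barrier in electronic energy above the reactant at its lowest located minimum at ωB97M-V/def2-TZVP//B3LYP-D3(BJ)/def2-SVP in the gas phase.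

There remain the two sides of the step, with the reactant on one and the diene and carbon dioxide on the other. Between them the calculation finds a reaction energy in electronic energy between the separate, relaxed molecules of the two sides at B3LYP-D3(BJ)/def2-SVP in the gas phase that comes to 3.1 kcal/mol. Beside it stands a reaction energy in electronic energy between the separate, relaxed molecules of the two sides at B3LYP/6-31G(d)//B3LYP-D3(BJ)/def2-SVP in the gas phase that comes to 0.8 kcal/mol. The same two sides have a reaction energy in electronic energy between the separate, relaxed molecules of the two sides at M06-2X/def2-TZVP//B3LYP-D3(BJ)/def2-SVP in the gas phase that comes to 2.0 kcal/mol. For the last level they have a reaction energy in electronic energy between the separate, relaxed molecules of the two sides at ωB97M-V/def2-TZVP//B3LYP-D3(BJ)/def2-SVP in the gas phase that comes to 2.9 kcal/mol.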